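Question: for the step `COC(=O)c1cccc([C:8]#[N+:1][S-:9])c1.C[CH:6]=[CH2:2]>>COC(=O)c1cccc([C:8]2=[N:1][S:9][C@H:6](C)[CH2:2]2)c1`, what does each other level of theory do to the barrier and to the reaction energy when the structures stay as optimised at one level?

Answer: two bonds have to be made, C8-C2 and S9-C6, and none is drawn as broken. C2-C6 drops to a single bond. C8-N1 is drawn triple on the left and double on the right. C8 carries the benzene ring with its ester group, N1 bears the formal positive charge and S9 the formal negative one. C2 is the methylene end of the alkene, and C6 bears the methyl group. In the product, the two new bonds close a five-membered ring of C8, N1, S9, C6 and C2.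

As drawn, from left to right, this step is a 1,3-dipolar cycloaddition of a nitrile sulfide to an alkene.

The saddle point and the minima on both sides were optimised at B3LYP-D3(BJ)/def2-SVP, and every other level in this answer is a single point on those structures. What does each of those single points do to the barrier? How high is the barrier at each level? And what reaction energy belongs to each?

The level is B3LYP-D3(BJ)/def2-SVP in the gas phase and the energies are given in electronic energy, unless something else is named; a barrier is counted from the separated molecules.

The single points are taken one functional after another, and inside a functional one basis set after another. The names that share a functional with the geometry's own level come first. In electronic energy in the gas phase, the change from B3LYP-D3(BJ)/def2-SVP to B3LYP/6-31G(d)//B3LYP-D3(BJ)/def2-SVP raises the barrier, counted from the separated molecules, by 7.9 kcal/mol (this shift includes the effect of dropping the dispersion correction). For the same basis set with the dispersion term written into the level's name, in electronic energy in the gas phase, the change from B3LYP-D3(BJ)/def2-SVP to B3LYP-D3(BJ)/6-31G(d)//B3LYP-D3(BJ)/def2-SVP moves the barrier, counted from the separated molecules, by 0.1 kcal/mol, which counts as about the same. The next functional comes with two basis sets. On the first of them, in electronic energy in the gas phase, the change from B3LYP-D3(BJ)/def2-SVP to M06-2X/6-311+G(d,p)//B3LYP-D3(BJ)/def2-SVP raises the barrier, counted from the separated molecules, by 4.8 kcal/mol. On the second, in electronic energy in the gas phase, the change from B3LYP-D3(BJ)/def2-SVP to M06-2X/def2-TZVP//B3LYP-D3(BJ)/def2-SVP raises the barrier, counted from the separated molecules, by 5.8 kcal/mol. The remaining functional has one basis set here, and in electronic energy in the gas phase, the change from B3LYP-D3(BJ)/def2-SVP to ωB97X-D/6-311+G(d,p)//B3LYP-D3(BJ)/def2-SVP raises the barrier, counted from the separated molecules, by 5.3 kcal/mol.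

Now the barriers themselves, in that order of levels and opening with the geometry's own. With the saddle point and the minima on both sides kept as optimised at B3LYP-D3(BJ)/def2-SVP, the barrier in electronic energy above the separated molecules in the gas phase comes to 4.8 kcal/mol at B3LYP-D3(BJ)/def2-SVP, 12.7 kcal/mol at B3LYP/6-31G(d), 4.9 kcal/mol at B3LYP-D3(BJ)/6-31G(d), 9.6 kcal/mol at M06-2X/6-311+G(d,p), 10.6 kcal/mol at M06-2X/def2-TZVP and 10.1 kcal/mol at ωB97X-D/6-311+G(d,p).

The reaction energies come in the same order. The step itself has a reaction energy of -46.3 kcal/mol in electronic energy between the separate, relaxed molecules of the two sides at B3LYP-D3(BJ)/def2-SVP in the gas phase. The single points that share its functional give a reaction energy of -38.9 kcal/mol in electronic energy between the separate, relaxed molecules of the two sides at B3LYP/6-31G(d)//B3LYP-D3(BJ)/def2-SVP in the gas phase and a reaction energy of -47.2 kcal/mol in electronic energy between the separate, relaxed molecules of the two sides at B3LYP-D3(BJ)/6-31G(d)//B3LYP-D3(BJ)/def2-SVP in the gas phase. The next functional carries a reaction energy of -49.6 kcal/mol in electronic energy between the separate, relaxed molecules of the two sides at M06-2X/6-311+G(d,p)//B3LYP-D3(BJ)/def2-SVP in the gas phase, and on its second basis set the step has a reaction energy of -48.1 kcal/mol in electronic energy between the separate, relaxed molecules of the two sides at M06-2X/def2-TZVP//B3LYP-D3(BJ)/def2-SVP in the gas phase. The calculation closes the series with a reaction energy of -51.0 kcal/mol in electronic energy between the separate, relaxed molecules of the two sides at ωB97X-D/6-311+G(d,p)//B3LYP-D3(BJ)/def2-SVP in the gas phase.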